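`F[C:9]([CH:7]=[CH2:2])=[CH2:4].C[N:3]=[O:6]`

Six atoms make up the ring in which the bonds change: C2, C7, C9 and C4 from one molecule, N3 and O6 from the other, meeting on the endo approach. The carbon partner is `[CH2:2]=[CH:7][C:9](=[CH2:4])F`, a chain of four carbons with two double bonds, one between C2 and C7 and one between C9 and C4, and a single bond joining C7 to C9. C2 and C4 are the methylene ends of the chain. C7 carries one hydrogen. C9 carries the fluorine and no hydrogen, so the fluorine stands on an inner carbon, right next to the end atom C4, with C7 lying between it and the end atom C2.

The other partner is `C[N:3]=[O:6]`, nitrosomethane, a very small molecule: a methyl group on N3, and N3 double-bonded to O6. The methyl group therefore sits directly on a reacting atom, and O6 carries nothing besides N3.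

In this one step, C2-N3 forms and C4-O6 forms, so two new bonds close the ring. C7-C9 rises to a double bond. C2-C7 drops to a single bond, C9-C4 drops to a single bond, and N3-O6 drops to a single bond.

The product is `C[N:3]1[CH2:2][CH:7]=[C:9](F)[CH2:4][O:6]1`, a six-membered ring that runs N3, C2, C7, C9, C4, O6 and back to N3, with nitrogen and oxygen as neighbours. The methyl group stays on N3, which is now bonded to C2 and O6 as well. The fluorine stays on C9, one end of the ring's double bond, and C7 with its hydrogen is the other end. C2 is now a ring methylene group beside nitrogen, and C4 is a ring methylene group beside oxygen, so the fluorine-bearing carbon lies on the oxygen side of the ring.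

As drawn, this reaction is a hetero-Diels-Alder reaction of a diene with a heterodienophile; a card of that class is counted over 34 such reactions that we have computed ourselves, each with a path that joins its two ends; all of them are computed here along the path that takes the endo approach, form pairings other than those of a cyclopentadiene, a furan, butadiene, a 1-substituted open-chain diene or a 2-substituted open-chain diene with an aliphatic aldehyde, and have 7 to 9 non-hydrogen atoms in all. At ωB97M-V/def2-TZVP//B3LYP-D3(BJ)/def2-SVP in the gas phase, all energies are electronic; a barrier counts from the separated molecules. The card's barriers have a median of 13.6 kcal/mol; eight of ten lie between 11.8 kcal/mol and 19.4 kcal/mol. How far such an estimate carries, the members show: left out in turn and given the median of the others, they are missed by 2.8 kcal/mol on the mean; for 59% of them the estimate lies within two kcal/mol. Made without this reaction, the estimate is 13.5 kcal/mol. The barrier from the calculation itself is 14.1 kcal/mol. This barrier lies inside the span in which eight of ten of the card's barriers lie. The estimate came out 0.6 kcal/mol too low, a miss smaller than the card's mean error of 2.8 kcal/mol. At the saddle point, C2-N3 measures 1.66 Å to 1.97 Å in eight of ten of the card's reactions, 1.93 Å by the card's estimate and 1.92 Å in the calculation; C4-O6 measures 2.06 Å to 2.64 Å in eight of ten of the card's reactions, 2.56 Å by the card's estimate and 2.65 Å in the calculation. By how far its bonds have changed, this is an early transition state.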